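`CO[C@H:2]1[C:3](=O)[CH:5]=[C:9]1OC(C)=O`

A: Take the four-membered ring as drawn. C2 carries a methoxy group and one hydrogen, C3 is a carbonyl carbon, C5 bears one hydrogen, and C9 carries an acetoxy group. The reaction is `CO[C@H:2]1[C:3](=O)[CH:5]=[C:9]1OC(C)=O>>CO/[CH:2]=[C:9](/OC(C)=O)[CH:5]=[C:3]=O`.

B: What kind of step is that?

A: As drawn, from left to right, this step is an electrocyclic ring opening of a cyclobutenone to a vinylketene.

B: Which bonds are involved?

A: C3-C2 breaks, C3-C5 rises to a double bond, C9-C2 rises to a double bond, and C5-C9 drops to a single bond.

B: How high should the barrier be, from the structures alone?

A: Although the drawn E product, with methoxy cis to C5, requires an inward turn, the forecaster mistakenly expected the methoxy group on C2 to turn outward and feed electron density into the developing system. It reasoned that this would stabilise the transition state and lower the barrier against an unsubstituted ring. The forecaster judged the acetoxy group on C9 a weak influence on the barrier.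

B: And the product's energy?

A: The forecaster reasoned that opening the ring would favour the product. It argued that a ketene would be less stable than a ketone carbonyl. It expected the balance to leave the product slightly above the reactant in electronic energy.

B: Then let us have the height of the saddle point.

A: The level is ωB97M-V/def2-TZVP//B3LYP-D3(BJ)/def2-SVP in the gas phase and the energies are given in electronic energy, unless something else is named; a barrier is counted from the reactant at its lowest located minimum. The calculation gives a barrier of 34.8 kcal/mol in electronic energy above the reactant at its lowest located minimum at ωB97M-V/def2-TZVP//B3LYP-D3(BJ)/def2-SVP in the gas phase. As for the height of the climb, the blind forecast of 23.0 kcal/mol for the barrier in electronic energy above the reactant at its lowest located minimum at ωB97M-V/def2-TZVP//B3LYP-D3(BJ)/def2-SVP in the gas phase lies 11.8 kcal/mol under the calculated value.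

B: What do other levels give on the same geometries?

A: With the saddle point and the minima on both sides kept as optimised at B3LYP-D3(BJ)/def2-SVP, the barrier in electronic energy above the reactant at its lowest located minimum in the gas phase comes to 30.2 kcal/mol at B3LYP-D3(BJ)/def2-SVP, 30.5 kcal/mol at B3LYP-D3(BJ)/6-31G(d), 34.1 kcal/mol at M06-2X/6-311+G(d,p), 36.0 kcal/mol at ωB97X-D/def2-SVP and 34.8 kcal/mol at ωB97M-V/def2-TZVP.

B: And each one set against the level of the geometries?

A: To start with, going from B3LYP-D3(BJ)/def2-SVP to B3LYP-D3(BJ)/6-31G(d)//B3LYP-D3(BJ)/def2-SVP, in electronic energy in the gas phase, moves the barrier, counted from the reactant at its lowest located minimum, by 0.3 kcal/mol, which counts as about the same. Next, going from B3LYP-D3(BJ)/def2-SVP to M06-2X/6-311+G(d,p)//B3LYP-D3(BJ)/def2-SVP, in electronic energy in the gas phase, raises the barrier, counted from the reactant at its lowest located minimum, by 3.8 kcal/mol. Then, going from B3LYP-D3(BJ)/def2-SVP to ωB97X-D/def2-SVP//B3LYP-D3(BJ)/def2-SVP, in electronic energy in the gas phase, raises the barrier, counted from the reactant at its lowest located minimum, by 5.8 kcal/mol.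

B: What does a continuum around the molecule do?

A: Going from the gas phase to a conductor-like polarizable continuum model of acetonitrile at B3LYP-D3(BJ)/def2-SVP, in electronic energy, raises the barrier, counted from the reactant at its lowest located minimum, by 1.7 kcal/mol. Similarly, going from the gas phase to the SMD (solvation model based on density) continuum model of acetonitrile at B3LYP-D3(BJ)/def2-SVP, in electronic energy, raises the barrier, counted from the reactant at its lowest located minimum, by 2.2 kcal/mol. For the other solvent, going from the gas phase to a conductor-like polarizable continuum model of toluene at B3LYP-D3(BJ)/def2-SVP, in electronic energy, moves the barrier, counted from the reactant at its lowest located minimum, by 1.0 kcal/mol, which counts as about the same. With the second model, going from the gas phase to the SMD (solvation model based on density) continuum model of toluene at B3LYP-D3(BJ)/def2-SVP, in electronic energy, raises the barrier, counted from the reactant at its lowest located minimum, by 1.5 kcal/mol.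

B: Where does the step lead?

A: The step has a reaction energy of 1.5 kcal/mol in electronic energy between the minima at the two ends of the path at ωB97M-V/def2-TZVP//B3LYP-D3(BJ)/def2-SVP in the gas phase. The same pair of minima shows a reaction energy of -2.1 kcal/mol in electronic energy between the minima at the two ends of the path at B3LYP-D3(BJ)/def2-SVP in the gas phase. The two sides also show a reaction energy of 1.7 kcal/mol in electronic energy between the separate, relaxed molecules of the two sides at ωB97M-V/def2-TZVP//B3LYP-D3(BJ)/def2-SVP in the gas phase. The blind forecast of 4.0 kcal/mol for the reaction energy in electronic energy between the separate, relaxed molecules of the two sides at ωB97M-V/def2-TZVP//B3LYP-D3(BJ)/def2-SVP in the gas phase lies 2.3 kcal/mol over the calculated value.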